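Which groups sit on or next to the reacting atoms in `c1cc([C:7]([CH:3]=[C:8]=[O:1])=[O:10])ccn1.FC(F)(F)[CH:5]=[O:9]>>FC(F)(F)[C@H:5]1[O:10][C:7](c2ccncc2)=[CH:3][C:8](=[O:1])[O:9]1`? A pyridine ring stands on C7 in one molecule, and a trifluoromethyl group stands on C5 in the other. The step drawn here, read from left to right, is a [4+2] cycloaddition of an alpha-oxoketene with a carbonyl compound to a 1,3-dioxin-4-one.

What is the left-hand molecule, `[O:1]=[C:8]=[CH:3][C:7](=[O:10])c1ccncc1`? Its pyridine ring is joined, through the carbon opposite the ring nitrogen, to C7, the carbon of a ketone, which holds O10 by a double bond. C7 is also bonded to C3, a carbon with one hydrogen. C3 holds C8 by a double bond, and C8 holds O1 by another double bond: this is the ketene end. The chain O10, C7, C3, C8 offers four atoms to the new ring.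

What is its partner, `[O:9]=[CH:5]C(F)(F)F`? It is trifluoroacetaldehyde: C5 bears one hydrogen and the trifluoromethyl group and holds O9 by a double bond. The pair C5 and O9 offers two atoms.

Which bonds are new? Two bonds form: O10-C5 forms between the ketone oxygen and the aldehyde carbon, and C8-O9 forms between the ketene carbon and the aldehyde oxygen.

Which bonds change their order as drawn? O10-C7 drops to a single bond, C5-O9 drops to a single bond, and C3-C8 drops to a single bond. C7-C3 rises to a double bond.

What does the product, `[O:1]=[C:8]1[CH:3]=[C:7](c2ccncc2)[O:10][C@H:5](C(F)(F)F)[O:9]1`, hold that is new? It holds a six-membered ring of O10, C7, C3, C8, O9 and C5. C5 now bears both ring oxygens beside its hydrogen and its trifluoromethyl group, and C8 bears O9 beside its double bond to O1.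

The geometries come from B3LYP-D3(BJ)/def2-SVP; the barriers, electronic energies in the gas phase, count from the complex of the two partners. From the separated molecules this step's barrier at B3LYP/def2-SVP reads 1.2 kcal/mol; they first bind to a complex 4.2 kcal/mol below them, and from that complex the barriers here are counted. The depth of the complex is no sharp number here: in a double-zeta basis close partners borrow each other's basis functions, and that lowers both the complex and the transition state by a few kcal/mol against the separated molecules.

From B3LYP/def2-SVP to B3LYP-D3(BJ)/def2-SVP this step's barrier goes from 5.4 kcal/mol to 3.9 kcal/mol: by -1.5 kcal/mol. That move has a median of -0.7 kcal/mol in its class (248 steps computed alike) and runs from -1.7 kcal/mol to +1.4 kcal/mol in eight of ten: this step lies inside that span. The barrier at B3LYP/def2-SVP with the class's median added came within 2.1 kcal/mol of the barrier at B3LYP-D3(BJ)/def2-SVP in eight of ten or more of these steps: allow for as much on a next step of the class. This step's own sum, 4.7 kcal/mol, misses its barrier at B3LYP-D3(BJ)/def2-SVP by 0.8 kcal/mol: within the allowance; with nothing added the two barriers lie 1.5 kcal/mol apart; this step is one of the 248 steps counted.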